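The bonds to be made and those to be reduced in order stand in the labels of the reaction as drawn: `C[C:2](C)=[C:5]=O.CC(C(C)C)=[C:9]=[O:8]>>C/C(C(C)C)=[C:9]1/[C:2](C)(C)[C:5](=O)[O:8]1`. The step drawn here, read from left to right, is a [2+2] cycloaddition of two ketenes to a 4-alkylidene beta-lactone (the diketene type). One molecule is dimethylketene, `C[C:2](C)=[C:5]=O`. In it, C2 carries two methyl groups and is double-bonded to C5, the central ketene carbon, which is in turn double-bonded to an unlabelled oxygen. The other molecule, `CC(=[C:9]=[O:8])C(C)C`, is also a ketene. Its central carbon is C9, double-bonded to the oxygen O8 on one side and to an unlabelled carbon on the other, and that unlabelled carbon carries a methyl group and an isopropyl group. The alkyl groups of the two ketenes stand in different places relative to the reacting atoms: the two methyl groups sit directly on C2, whereas the methyl and isopropyl groups sit one atom away from C9. None of the four reacting atoms bears a hydrogen. Two new bonds link the molecules. C2-C9 forms between the substituted carbon of dimethylketene and the central carbon of the other ketene. C5-O8 forms between the central carbon of dimethylketene and the oxygen of the other ketene. C2-C5 drops to a single bond, and C9-O8 drops to a single bond. Every atom keeps its neighbours. The product, `C/C(=[C:9]1\[O:8][C:5](=O)[C:2]1(C)C)C(C)C`, holds a new four-membered ring of C2, C5, O8 and C9, in which C2 bears the two methyl groups, C5 the carbonyl oxygen outside the ring, and C9 a carbon-carbon double bond outside the ring. The geometries come from B3LYP-D3(BJ)/def2-SVP; the barriers, electronic energies in the gas phase, count from the separated molecules. -8.2 kcal/mol: by so much this step's barrier moves from B3LYP/def2-SVP, 30.3 kcal/mol, to B3LYP-D3(BJ)/def2-SVP, 22.1 kcal/mol. The 266 steps of its class computed alike show -6.1 kcal/mol in the median for that change, eight of ten between -7.6 kcal/mol and -4.8 kcal/mol: this step lies under the lower end of that span. In eight of ten or more of these steps the class's median, added to the barrier at B3LYP/def2-SVP, gave the barrier at B3LYP-D3(BJ)/def2-SVP to within 1.5 kcal/mol: on a next step of the class computed alike allow for that much. Held against this step: the sum, 24.2 kcal/mol, lies 2.1 kcal/mol from the barrier at B3LYP-D3(BJ)/def2-SVP, 22.1 kcal/mol: outside the allowance.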